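Start with what sits where in `COCc1ccc[n:8][c:4]1[N:9]=[N+:6]=[N-:3]>>COCc1ccc[n:8]2[c:4]1[n:9][n:6][n:3]2`. On the left is a pyridine ring with two substituents on neighbouring carbons. C4 is the ring carbon bonded directly to the ring nitrogen N8, and C4 carries the azide group through N9. The chain of the azide group runs N9, N6, N3, with a formal plus charge on N6 and a formal minus charge on the terminal atom N3. The ring carbon on the other side of C4 carries the methoxymethyl group: a methylene joined to the ring, then an ether oxygen, then a methyl. So the azide group has N8 on one side and the carbon with the methoxymethyl group on the other. N8 bears no substituent in the reactant; its two neighbours are C4 and a ring carbon with a hydrogen. The three remaining ring carbons carry hydrogen and nothing else.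

As drawn, from left to right, this step is an azide-tetrazole ring closure.

Now the account of the bonds. The terminal atom N3 of the azide group ends up bonded to the ring nitrogen, so N8-N3 forms, and this is the one new connection between atoms in the step. Nothing breaks: every connection drawn on the left is still there on the right. No atom enters or leaves either, so one molecule goes over into one isomer. The other two bonds to watch are C4-N9 and N6-N3. C4-N9 is drawn single on the left and N6-N3 double, and the product drawing writes both as ring bonds.

The product has two rings that share one carbon-nitrogen bond: the original six-membered ring, with five carbons and one nitrogen, and a new five-membered ring, with one carbon and four nitrogens. Its drawing carries no formal charges. In it, C4 is bonded to N8, to N9 and to the carbon with the methoxymethyl group, which is unchanged. N8 now has three neighbours: C4, N3 and its ring carbon.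

Counted from the minimum at the reactant end of the path, the energies are electronic, at B3LYP-D3(BJ)/def2-SVP in the gas phase; how far a bond has come is measured by the share made of its change in Wiberg bond order from end to end of the path. This step's barrier is 19.6 kcal/mol and its reaction energy +0.1 kcal/mol. The saddle point has N8-N3 at 2.00 Å (bond order 0.44). There the forming bond has come 36% of its way; in its class, 382 steps computed alike, the median is 36% and eight of ten lie between 23% and 39%: this step lies inside that span. Cut in two at their median reaction energy, +0.9 kcal/mol, these steps part so: the half with the lower reaction energies has its saddle points at a median of 25%, the other half at 38%: in this class the bonds have come less far at the saddle points of the steps with the lower reaction energies; this step is of the half with the lower reaction energies. Three classes computed alike, in the order of their median reaction energies, each with that median and with the median of how far the bonds have come at its saddle points: an addition of a singlet carbene to an alkyne (a cyclopropene forms), 45 steps: -66.8 kcal/mol, 26%; a 1,3-dipolar cycloaddition of a sulfine (a thiocarbonyl oxide) to an alkene, 299 steps: -30.6 kcal/mol, 37%; this step's class, 382 steps: +0.9 kcal/mol, 36%. Within 13 points of the median of this step's class: there lie eight of ten or more of its steps, and so much a next step of the class has to allow for; less far the lower that next step's reaction energy. With the geometries unchanged, a better level, ωB97M-V/def2-TZVP, gives this step a reaction energy of -5.6 kcal/mol. In electronic energy the step is therefore downhill, not uphill. At ωB97M-V/def2-TZVP the median reaction energy for this step's class would be about -5 kcal/mol in place of +0.9 kcal/mol, so over half of the steps counted for it are downhill, not uphill. At ωB97M-V/def2-TZVP the median reaction energy for the 1,3-dipolar cycloaddition of a sulfine to an alkene would be about -27 kcal/mol in place of -30.6 kcal/mol.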